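Which bonds must be made and broken in `CC(=O)[N-:1][N+:4](C)=[CH2:3].[CH:8]#[CH:2]>>CC(=O)[N:1]1[N:4](C)[CH2:3][CH:8]=[CH:2]1`, and how high is the barrier of this step? As drawn, from left to right, this step is a 1,3-dipolar cycloaddition of an azomethine imine to an alkyne. The bonds to be made are C3-C8 and N1-C2; none is broken outright. C3-N4 drops to a single bond, and C8-C2, the triple bond of the alkyne, becomes a double bond. The azomethine imine `[CH2:3]=[N+:4](C)[N-:1]C(C)=O` carries a formal negative charge on N1, which bears the acetyl group, and a formal positive charge on N4, which bears a methyl group and the methylene end C3. The alkyne `[CH:8]#[CH:2]` is ethyne, with one hydrogen on each of C8 and C2. The product `CC(=O)[N:1]1[CH:2]=[CH:8][CH2:3][N:4]1C` is a neutral five-membered ring of N1, N4, C3, C8 and C2, with no formal charge on either nitrogen. Barriers are heights above the separated molecules; barriers are told in electronic energy, at B3LYP-D3(BJ)/def2-SVP; nothing was optimised in a solvent model: the gas-phase geometries are kept, and the energy in such a model is computed on them as they are. This step's barrier is 7.5 kcal/mol in the gas phase and 10.0 kcal/mol in a conductor-like polarizable continuum model of acetonitrile; the shift with the change of medium is +2.5 kcal/mol. Taking the 187 counted steps of the class together, this change of medium moves the barrier by +3.1 kcal/mol in the median; +1.7 kcal/mol to +5.7 kcal/mol covers eight of ten steps; this step belongs to those counted and lies within that span. Turning to a further step of this class, to get the barrier in the conductor-like model of acetonitrile, add 3.1 kcal/mol to the one in the gas phase, plus or minus 2.6 kcal/mol, the span's greatest distance from the median; the margin is on the shift alone, not on how true the continuum model is; with 2.6 kcal/mol of margin on 3.1 kcal/mol, eight cases of ten share the sign of the shift, while its size runs from +1.7 kcal/mol to +5.7 kcal/mol. With this step's own numbers the rule reads 7.5 kcal/mol plus 3.1 kcal/mol, or 10.6 kcal/mol, beside 10.0 kcal/mol computed in the conductor-like model of acetonitrile, and that leaves 0.6 kcal/mol, inside the margin; with nothing added the gap would be 2.5 kcal/mol.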